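`c1ccc(-[c:5]2[n:9][n:6][n:8](-c3ccncc3)[n:7]2)cc1`

Two bonds have to break in this step, C5-N9 and N8-N6, and the reaction as drawn is `c1ccc(-[c:5]2[n:9][n:6][n:8](-c3ccncc3)[n:7]2)cc1>>c1ccc([C:5]#[N+:7][N-:8]c2ccncc2)cc1.[N:9]#[N:6]`. No new bond forms anywhere in it. Start with the left side, the way you read any substrate. The starting material is a tetrazole, a ring of five atoms, four of them nitrogen and one carbon. Going round the ring, the atoms run C5, N9, N6, N8, N7 and back to C5. C5 carries a phenyl group. N8 carries a six-membered ring of five carbons and one nitrogen, joined through the carbon opposite that nitrogen. N6, N7 and N9 carry no substituent, and the ring as drawn has no formal charge on any atom. N9 and N6 are neighbours in the ring, and that pair is what leaves.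

Now make the two cuts. Break the ring at C5-N9 and at N8-N6, and N9 and N6 come away as a nitrogen molecule, with N6-N9 drawn as its triple bond. What stays behind is an open chain of three atoms, C5, N7 and N8, with the phenyl group at one end and the nitrogen-bearing six-membered ring at the other. In that chain C5-N7 is drawn as a triple bond. The drawing puts a formal plus charge on N7 and a formal minus charge on N8, so the chain is neutral overall. That chain is a nitrile imine. C5 keeps its phenyl group and N8 keeps its six-membered ring, so the bond changes all sit inside the five-membered ring. One ring gives two products, the nitrile imine and the nitrogen molecule.

How high is the barrier to this break-up? Energies are electronic, at B3LYP-D3(BJ)/def2-SVP; the barrier is counted from the minimum at the reactant end of the path; each number in a solvent rests on single points at the gas-phase geometries and is set against the gas phase; 0.5 kcal/mol or less counts as about the same. In the calculation, the path from the ring to the saddle point carries a barrier of 36.9 kcal/mol in the gas phase. In the conductor-like model acetonitrile raises the barrier by 0.7 kcal/mol and toluene raises it by 0.4 kcal/mol: the second counts as about the same as in the gas phase. In SMD acetonitrile raises the barrier by 1.7 kcal/mol and toluene raises it by 1.3 kcal/mol. Between the conductor-like model and SMD the barrier differs most for acetonitrile: by 1.0 kcal/mol, SMD's being the higher. By charge is meant the IAO charge. The labelled atoms are C5, which carries the phenyl group, and the ring nitrogens N6, N7, N8 and N9, of which N8 carries the nitrogen-bearing six-membered ring; at them C5-N9 and N8-N6 break, while C5-N7 and N6-N9 are drawn as triple bonds in the products. At the transition state the labelled atoms bear 0.51 e less charge, signs aside, than at the reactant end of the path. Take 100 steps computed alike whose labelled atoms bear over 0.10 e less charge, signs aside, at the transition state: acetonitrile in the conductor-like model lowers the barrier in 31 of them, leaves it about the same in 35 and raises it in 34; this step is among the 34 with the higher barrier; in SMD acetonitrile raises this step's barrier.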